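A: Begin with what the forecaster could see. It had the two drawn structures, `[CH2:7]=[CH:2][C@@H:6](C)[O:8][C:5]#[N:3]` and `C/C=C/CN=C=O`, the list of bonds that change, and the method and medium. It saw no computed number at all.

B: Then read the structures for me, atom by atom.

A: In the reactant O8 sits on C6, which also bears a methyl group and the vinyl unit made of C2 and C7. O8 carries the cyano carbon C5, and C5 ends in N3. In the product N3 is bonded to C7, the carbon-carbon double bond stands between C6 and C2, C5-N3 has dropped from triple to double, and O8-C5 has risen from single to double.

B: So O8-C6 breaks and N3-C7 forms. What is the size of the ring at the transition state?

A: Six atoms: O8, C6, C2, C7, N3 and C5.

B: How did the forecaster get from there to a position for the transition state?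

A: The forecaster reasoned that the product side is much the more stable arrangement of the three atoms N3, C5 and O8. It expected a strongly exothermic step. From that it inferred that the transition state should lie early, closer to the reactant.

B: And the barrier?

A: The forecaster thought that the terminal nitrogen would attack readily, and that the oxygen would leave readily once the cumulated product unit could form. It also argued that the methyl group on C6 should support some positive character there as the bond to oxygen stretches. That support, it reasoned, should bring the barrier down somewhat. It expected the barrier of a facile shift.

B: What about the two lengths?

A: The forecaster expected the breaking to run in front of the making. It guessed a clearly stretched carbon-oxygen bond, and it guessed that the forming carbon-nitrogen contact would be the longer of the two.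

B: Good. Now the calculation, geometry to begin with. How long is the breaking bond at the start?

A: The optimised path starts with O8-C6 at 1.49 Å at the reactant end of the path. The saddle point has O8-C6 at 2.04 Å at the transition state. On that distance, the forecast of 1.98 Å for O8-C6 is 0.06 Å shorter than the calculated value and counts as a hit.

B: And the forming contact?

A: The saddle point geometry shows N3-C7 at 2.46 Å, and the path ends with N3-C7 at 1.44 Å at the product end of the path. The blind forecast of 2.25 Å for N3-C7 at the transition state is 0.21 Å shorter than the calculated value.

B: Lengths are one scale. How far have the bonds come in bond order?

A: A convention is needed here: charges are IAO charges and bond orders are Wiberg bond orders in the IAO basis, at B3LYP-D3(BJ)/def2-SVP. On that scale the transition state has O8-C6 with a bond order of 0.33 at the transition state and N3-C7 with a bond order of 0.17.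

B: As progress toward the product?

A: O8-C6 has covered 60% of the way to its product bond order at the transition state, while N3-C7 has covered 17% of the way to its product bond order. The two forming and breaking bonds have made 39% of their change in bond order on average.

B: Where does that put the saddle point along the path?

A: The blind forecast that the transition state would be early holds: this is an early transition state.

B: Does anything interrupt the path, some resting point on the way?

A: The path runs in one stage.

B: Then the energies. By what convention are they counted?

A: For all of them, what follows is enthalpy at ωB97M-V/def2-TZVP on geometries from B3LYP-D3(BJ)/def2-SVP in the gas phase wherever nothing else is named, with each barrier counted from the reactant at its lowest located minimum. The two sides are separated by a reaction energy of -24.2 kcal/mol in enthalpy between the separate, relaxed molecules of the two sides at ωB97M-V/def2-TZVP//B3LYP-D3(BJ)/def2-SVP in the gas phase.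

B: And how high is the climb?

A: The calculation finds a barrier of 16.4 kcal/mol in enthalpy above the reactant at its lowest located minimum at ωB97M-V/def2-TZVP//B3LYP-D3(BJ)/def2-SVP in the gas phase. As for the height, the blind forecast of 21.0 kcal/mol for the barrier in enthalpy above the reactant at its lowest located minimum at ωB97M-V/def2-TZVP//B3LYP-D3(BJ)/def2-SVP in the gas phase lies 4.6 kcal/mol over the calculated value.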